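`N#Cc1cccc([C:4]#[N+:9][O-:1])c1.C1CC1[C:5]#[CH:6]`

The ring of atoms in which the bonds change has five members: C4, N9 and O1 from one reactant, C5 and C6 from the other. The reaction as drawn is `N#Cc1cccc([C:4]#[N+:9][O-:1])c1.C1CC1[C:5]#[CH:6]>>N#Cc1cccc(-[c:4]2[n:9][o:1][c:5](C3CC3)[cH:6]2)c1`. The step drawn here, read from left to right, is a 1,3-dipolar cycloaddition of a nitrile oxide to an alkyne. In the nitrile oxide `N#Cc1cccc([C:4]#[N+:9][O-:1])c1`, a benzene ring bears a cyano group and, in the meta position, C4. C4 is triply bonded to N9, which carries the formal positive charge, and N9 is bonded to O1, which carries the formal negative charge. In the alkyne `[CH:6]#[C:5]C1CC1`, C5 and C6 are joined by a triple bond; C5 bears a cyclopropyl group and C6 a hydrogen. The product `N#Cc1cccc(-[c:4]2[cH:6][c:5](C3CC3)[o:1][n:9]2)c1` keeps these atoms in one ring. Two bonds form, C4-C6 and O1-C5, so the chain C4, N9, O1 closes onto the pair C5, C6. The carbon end of the nitrile oxide meets C6 and the oxygen end meets C5. Besides the new bonds, the ring contains three bonds present on both sides of the arrow: C4-N9, N9-O1 and C6-C5. The benzene ring stays on C4, the cyclopropyl group on C5 and the hydrogen on C6, and the cyano group stands outside the ring.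

For the path itself, what follows is electronic energy at B3LYP-D3(BJ)/def2-SVP in the gas phase, with each barrier counted from the complex of the two partners, wherever nothing else is named. The bond orders are of Wiberg's kind, in the IAO basis. How high is the barrier? The calculation finds a barrier that comes to 18.3 kcal/mol in electronic energy above the complex of the two partners at B3LYP-D3(BJ)/def2-SVP in the gas phase. Beside it stands a barrier that comes to 20.7 kcal/mol in electronic energy above the complex of the two partners at ωB97M-V/def2-TZVP//B3LYP-D3(BJ)/def2-SVP in the gas phase. Where does the transition state lie? The transition state lies at 20% of the stretch of the path in which the bonds change. Early or late is judged here by the bond orders: on average the two forming bonds have come 18% of their way at the transition state (early under 40%, late over 60%), which makes it early; the place on the way, in per cent of the stretch, is a second measure. The path runs in one stage.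

Along the path the atoms to watch are C4 with C6 and O1 with C5: once 20% of the stretch of the path in which the bonds change lies behind, the electronic energy at B3LYP-D3(BJ)/def2-SVP in the gas phase has come to 18.3 kcal/mol above the complex of the two partners; C4-C6 measures 2.21 Å (bond order 0.27), O1-C5 measures 2.47 Å (0.16). Do C4-C6 and O1-C5 change together or one after the other? Along the path C4-C6 changes before O1-C5. Each new bond has its own mark on the path: C4-C6 is half changed at 39% of the stretch of the path in which the bonds change, and O1-C5 is half changed at 59% of that stretch. The same four atoms, C4, C6, O1 and C5, come up once more: once 98% of the stretch of the path in which the bonds change lies behind, the electronic energy at B3LYP-D3(BJ)/def2-SVP in the gas phase has come to 60.6 kcal/mol below the complex of the two partners; C4-C6 measures 1.47 Å (bond order 1.19), O1-C5 measures 1.46 Å (1.04). From the point at 98% of that stretch the energy has 14.4 kcal/mol yet to fall to the minimum at the product end of the path. The step has a reaction energy that comes to -75.0 kcal/mol in electronic energy between the minima at the two ends of the path at B3LYP-D3(BJ)/def2-SVP in the gas phase.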